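`[H]/[N:1]=[CH:9]\N.N=[C:2]=[N:3][NH:5]N`

The bonds change within a ring of six atoms at the saddle point: C9, C2, N3, N5, H5 and N1. The two molecules that enter are `[H]/[N:1]=[CH:9]\N` and `N=[C:2]=[N:3][NH:5]N`, and the single product is `[H]/N=[C:2](/[N:3]=[N:5]/N)[CH:9](N)[NH2:1]`. Read from the drawn structures, the carbon atom C9 of the amidine joins the central carbon atom C2 of the carbodiimide unit, so that C9-C2 forms. In the same step H5 changes its place: N5-H5 breaks and N1-H5 forms. Around the ring the drawn bonds shift accordingly. C9-N1 drops to a single bond, C2-N3 drops to a single bond, and N3-N5 rises to a double bond. One carbon-carbon bond and one hydrogen transfer thus belong to one saddle point, whose geometry, like those of the minima on both sides, was optimised at B3LYP-D3(BJ)/def2-SVP in the gas phase.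

Two questions remain open for a reader who meets such a barrier quoted in a paper. How high is the climb from the separated molecules at the level that gave the geometries? And what do the other levels give, taken as single points on those same structures? As to the convention, energies are given in electronic energy at B3LYP-D3(BJ)/def2-SVP in the gas phase, unless something else is named, and a barrier is counted from the separated molecules. For the geometry's own level the calculation gives a 14.0 kcal/mol barrier in electronic energy above the separated molecules at B3LYP-D3(BJ)/def2-SVP in the gas phase. Next in the order of names, the calculation gives a 19.7 kcal/mol barrier in electronic energy above the separated molecules at B3LYP/def2-SVP//B3LYP-D3(BJ)/def2-SVP in the gas phase. For the third level it gives a 26.4 kcal/mol barrier in electronic energy above the separated molecules at ωB97M-V/def2-TZVP//B3LYP-D3(BJ)/def2-SVP in the gas phase.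

The shifts against the geometry's own level come next, in the same order. According to the calculation, in electronic energy in the gas phase, the change from B3LYP-D3(BJ)/def2-SVP to B3LYP/def2-SVP//B3LYP-D3(BJ)/def2-SVP raises the barrier, counted from the separated molecules, by 5.7 kcal/mol. For the remaining level, in electronic energy in the gas phase, the change from B3LYP-D3(BJ)/def2-SVP to ωB97M-V/def2-TZVP//B3LYP-D3(BJ)/def2-SVP raises the barrier, counted from the separated molecules, by 12.5 kcal/mol.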